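Notes to self on the ring contraction `N[C:1]1=[N:3][O:4][C:8](=O)C1>>N[C@@:1]12C[C:8](=O)[N:3]1[O:4]2`. Start with what is drawn. The reactant `N[C:1]1=[N:3][O:4][C:8](=O)C1` is a five-membered ring. C1 carries an amino group outside the ring and is double-bonded to N3. N3 is joined to O4, and O4 is joined to the carbonyl carbon C8. A methylene group links C8 back to C1. The product `N[C@@:1]12C[C:8](=O)[N:3]1[O:4]2` is bicyclic: a four-membered ring holding C1, the methylene carbon, C8 and N3, fused along C1-N3 to a three-membered ring of C1, N3 and O4.

Bookkeeping of bonds. C8-N3 forms. C1-O4 forms. C8-O4 breaks. C1-N3 drops to a single bond. The nitrogen-oxygen link is there on both sides. The reacting atoms C1, N3, O4 and C8 make a ring of four atoms at the transition state.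

What would one say from the drawings alone? The forecaster reasoned that the product would lie high above the reactant. It reasoned that two small fused rings would replace a comfortable five-membered one. On that footing it expected a late transition state, and it expected a barrier above that of an ordinary acyl transfer. For the sequence, the forecaster pictured the lone pair of N3 attacking C8 as the easiest motion, and it thought that the amino group on C1 would help by pushing electron density onto N3. The forecaster thought that O4 would close onto C1 only once it was freed from C8. So it expected two stages, an acyl shift and then a ring closure, over one transition state.

Now the path itself. Two conventions need fixing. On energies: unless something else is named, an energy here is an electronic energy at B3LYP-D3(BJ)/def2-SVP in the gas phase, and a barrier is counted from the minimum at the reactant end of the path. On bonding: bond orders are Wiberg bond orders in the IAO basis.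

Where do the four atoms stand at the reactant end of the stretch? The things to look at are the two contacts across the ring and the acyl-oxygen bond: 2% into the stretch of the path in which the bonds change, the electronic energy at B3LYP-D3(BJ)/def2-SVP in the gas phase stands at 53.2 kcal/mol above the minimum at the reactant end of the path; C8-N3 is 2.09 Å long (bond order 0.09), C1-O4 is 2.07 Å long (0.05), C8-O4 is 1.37 Å long (0.97).

Next question: how high is the top, and where does it lie? The climb along this path shows a barrier in electronic energy above the minimum at the reactant end of the path at B3LYP-D3(BJ)/def2-SVP in the gas phase that comes to 82.0 kcal/mol. A single-point check on the same geometries yields a barrier in electronic energy above the minimum at the reactant end of the path at ωB97M-V/def2-TZVP//B3LYP-D3(BJ)/def2-SVP in the gas phase that comes to 78.8 kcal/mol. Against that height, the blind forecast of 62.0 kcal/mol for the barrier in electronic energy above the minimum at the reactant end of the path at B3LYP-D3(BJ)/def2-SVP in the gas phase came out 20.0 kcal/mol too low. For the location, the transition state comes at 51% of the stretch of the path in which the bonds change. The blind forecast that the transition state would be late does not hold: judged by how far the bond changes have come, the transition state is central.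

Which of the two new bonds moves when? Note the midpoints: C8-N3 reaches half of its change at 42% of the stretch of the path in which the bonds change, and C1-O4 reaches half of its change at 61% of that stretch. The sequence: the blind forecast that C8-N3 would change before C1-O4 along the path holds: along the path C8-N3 changes before C1-O4. The breaking bond has its own midpoint: C8-O4 reaches half of its change at 53% of the stretch of the path in which the bonds change.

Past the top, look again at the same three bonds, this time with an eye on the three-membered ring: 76% into the stretch of the path in which the bonds change, the electronic energy at B3LYP-D3(BJ)/def2-SVP in the gas phase stands at 71.4 kcal/mol above the minimum at the reactant end of the path; C8-N3 is 1.55 Å long (bond order 0.80), C1-O4 is 1.65 Å long (0.62), C8-O4 is 1.85 Å long (0.25).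

Last item, how the bond changes are spread over the path. The blind forecast that the path would run in two stages does not hold: along the path the bonds change in one stage.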